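Question: for the step `CC(C)C[C:3]1=[CH:2][CH2:1][CH2:4]1>>CC(C)C[C:3]([CH:2]=[CH2:1])=[CH2:4]`, which bonds change between the labelled atoms, what does the calculation give for its barrier, and what can be carried to a next step of the same class?

C1-C4 has to be broken, and no new bond has to be made between atoms that are apart in the reactant; three further bonds among the same four atoms change their order. The step drawn here, read from left to right, is an electrocyclic ring opening of a cyclobutene.

The reactant, `CC(C)C[C:3]1=[CH:2][CH2:1][CH2:4]1`, holds a four-membered carbon ring made up of C1, C2, C3 and C4, with its double bond between C2 and C3. C1 and C4 are the two ring methylene carbons, each bearing two hydrogens, and a single bond joins them to each other. C2 bears one hydrogen. C3 bears no hydrogen and carries the one substituent on the ring, an isobutyl group, attached through its methylene carbon; the next carbon of that group bears two methyl groups. The isobutyl group takes no part in the bond changes.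

C1-C4 breaks and the ring opens. C1-C2 rises to a double bond, C3-C4 rises to a double bond, and C2-C3 drops to a single bond. The product, `[CH2:1]=[CH:2][C:3](=[CH2:4])CC(C)C`, is an open-chain diene: its new double bonds are C1-C2 and C3-C4, C1 and C4 are now methylene ends, C2 keeps its hydrogen and C3 its isobutyl group.

On geometries from B3LYP-D3(BJ)/def2-SVP throughout: electronic energies in the gas phase, with barriers from the reactant at its lowest located minimum. The barrier of this step: 36.6 kcal/mol at B3LYP-D3(BJ)/def2-SVP; 34.4 kcal/mol at B3LYP-D3(BJ)/def2-TZVP; the move, -2.2 kcal/mol. Its class, 208 steps computed alike, has a median of -2.1 kcal/mol for that change, with eight of ten from -2.4 kcal/mol to -1.6 kcal/mol: this step lies inside that span. In eight of ten or more of these steps the class's median, added to the barrier at B3LYP-D3(BJ)/def2-SVP, gave the barrier at B3LYP-D3(BJ)/def2-TZVP to within 0.5 kcal/mol: on a next step of the class computed alike allow for that much. For this step too the sum came within the allowance: 34.5 kcal/mol, 0.1 kcal/mol from its barrier at B3LYP-D3(BJ)/def2-TZVP.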